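`C[O:2][C:1](O)(O)[C:7](C)=[CH2:3]`

Question: for the shift of the methoxy oxygen O2 from C1 to C3 in `C=C(C)C(O)(O)OC`, how high is the barrier, how long are the two changing carbon-oxygen bonds at the saddle point, and where on the path does the saddle point lie?

The forecaster could see the drawn structures, the list of changing bonds, the method and the medium. It could see no energy, no length and no bond order. The drawn reaction is `C[O:2][C:1](O)(O)[C:7](C)=[CH2:3]>>C[O:2][CH2:3][C:7](C)=[C:1](O)O`. In the reactant, C1 carries two hydroxyl groups, the methoxy oxygen O2 and the carbon C7. C7 carries a methyl group and is doubly bonded to the methylene carbon C3. On the way to `C[O:2][CH2:3][C:7](C)=[C:1](O)O` the bond C1-O2 breaks. The bond C3-O2 forms. C7-C3 drops to a single bond, and C1-C7 rises to a double bond. The reacting atoms C1, O2, C3 and C7 make a ring of four atoms at the transition state.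

The forecaster pictured an ionic arrangement, with a methoxide-like oxygen bridging the two ends of an allyl cation. It reasoned that the two hydroxyl groups on C1 would spread the developing positive charge, and that the methyl group on C7 would add some donation. The barrier was therefore expected to lie below that of an unassisted alkoxy shift. The forecaster thought that it would stay considerable all the same, since charge separation without a solvent should be costly. Both partial carbon-oxygen bonds were expected to be long and roughly equal. The forecaster reasoned that the oxygen would cling to the doubly hydroxylated carbon, so that the breaking bond should be the slightly shorter of the two. It judged the two bonds to be comparably developed and the reaction to be close to thermoneutral, so the saddle point should sit centrally.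

Now the computed geometry. The bond to be given up starts as C1-O2 measuring 1.40 Å at the reactant end of the path. The optimised saddle point has C3-O2 measuring 2.21 Å at the transition state. The forecast of 2.20 Å for C3-O2 was 0.01 Å too short, which counts as a hit. The other contact of the oxygen in the same structure is C1-O2 measuring 2.31 Å. For this bond, the forecast of 2.15 Å for C1-O2 was 0.16 Å too short. The vibrational analysis finds a single imaginary frequency of 276i cm-1, and of the stretching of the two forming and breaking bonds in the imaginary mode, C3-O2 makes up 79%.

The next question is how far each bond has come. As a convention, the charges are IAO charges and the bond orders are of Wiberg's kind, in the IAO basis, at B3LYP-D3(BJ)/def2-SVP. The oxygen keeps a bond order of 0.22 for C1-O2 at the transition state and has acquired a bond order of 0.33 for C3-O2. In terms of progress, C1-O2 stands at 77% of its change in bond order, while C3-O2 stands at 34% of its change in bond order. The carbon frame has a bond order of 1.52 for C7-C3 and a bond order of 1.24 for C1-C7. The migrating oxygen goes from a charge of -0.40 e on O2 at the reactant end of the path to a charge of -0.63 e on O2 at the transition state. For the pair of carbon-oxygen bonds, on average the two forming and breaking bonds stand at 56% of their change in bond order. On the place of the saddle point, the blind forecast that the transition state would be central holds: this is a central transition state.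

What remains is the energy. Throughout, barriers are counted from the minimum at the reactant end of the path; unless something else is named they are given in electronic energy, in the gas phase, at ωB97M-V/def2-TZVP//B3LYP-D3(BJ)/def2-SVP. The two ends of the path are separated by an 8.1 kcal/mol reaction energy in electronic energy between the minima at the two ends of the path at ωB97M-V/def2-TZVP//B3LYP-D3(BJ)/def2-SVP in the gas phase. At this level the reaction is further uphill than the forecaster's guess of close to thermoneutral. Two other functionals come before the reference value: the geometry level itself yields a barrier of 59.7 kcal/mol in electronic energy above the minimum at the reactant end of the path at B3LYP-D3(BJ)/def2-SVP in the gas phase. A single-point evaluation on the same structures leads to a barrier of 69.3 kcal/mol in electronic energy above the minimum at the reactant end of the path at M06-2X/def2-TZVP//B3LYP-D3(BJ)/def2-SVP in the gas phase. The reference method places the four-membered saddle point at a barrier of 65.0 kcal/mol in electronic energy above the minimum at the reactant end of the path at ωB97M-V/def2-TZVP//B3LYP-D3(BJ)/def2-SVP in the gas phase. The blind forecast of 33.0 kcal/mol for the barrier in electronic energy above the minimum at the reactant end of the path at ωB97M-V/def2-TZVP//B3LYP-D3(BJ)/def2-SVP in the gas phase was 32.0 kcal/mol too low.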